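`C/[N+:2]([CH2-:4])=[CH:8]/[C:9](C)=O.FC(F)(F)[C:6]#[CH:7]>>C[N:2]1[CH2:4][CH:7]=[C:6](C(F)(F)F)[C@@H:8]1[C:9](C)=O`

`C/[N+:2]([CH2-:4])=[CH:8]/[C:9](C)=O.OC[C:6]#[CH:7]>>C[N:2]1[CH2:4][CH:7]=[C:6](CO)[C@@H:8]1[C:9](C)=O`

One class holds both reactions shown: taken from left to right as drawn, either one is a 1,3-dipolar cycloaddition of an azomethine ylide to an alkyne.

One group separates the two reactions: C6 of the alkyne carries a trifluoromethyl group in the trifluoromethyl member and a hydroxymethyl group in the hydroxymethyl member. The left-hand side of each holds two separate molecules. One is the same azomethine ylide in both members: N2 bears a methyl group, the methylene end C4 with its formal negative charge, and a double bond to C8, and C8 bears the acetyl group through C9. The other is a terminal alkyne, with a triple bond C6-C7 and the varied group on C6. The right-hand side of each holds one molecule, a five-membered ring of N2, C4, C7, C6 and C8. Two bonds form: C8-C6 and C4-C7. No bond is gone outright: C6-C7, triple on the left, is double on the right, and the double bond at N2 is single there, with the formal charges gone from N2 and C4. The varied group sits on C6 on both sides, so it stands directly on an atom whose bonds change: on the left on an alkyne carbon, on the right on a ring carbon that carries the new bond to C8 and the double bond to C7.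

Structures are not part of the comparison: reactants and products are those optimised at B3LYP-D3(BJ)/def2-SVP for both levels; a reaction energy is, for both members, the difference between the separate, relaxed molecules of the two sides, left-hand side subtracted from right-hand side; only the level changes; the reaction energies stay electronic and in the gas phase; which member has the lower, that is the more negative, reaction energy is said only for differences above 1.0 kcal/mol.

The reaction energies at B3LYP-D3(BJ)/def2-SVP are -76.3 kcal/mol (the trifluoromethyl member) and -74.8 kcal/mol (the hydroxymethyl member), so that the trifluoromethyl member lies 1.5 kcal/mol lower.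

At B3LYP-D3(BJ)/def2-TZVP the reaction energy of the trifluoromethyl member is -67.4 kcal/mol and that of the hydroxymethyl member -65.3 kcal/mol; the difference comes to 2.1 kcal/mol, and the lower value belongs to the trifluoromethyl member.

On paper, the hydroxymethyl member's reaction forwards and the trifluoromethyl member's backwards add up to an exchange, whose energy is the hydroxymethyl member's reaction energy less the trifluoromethyl member's.

As the level changes, the trifluoromethyl member's reaction energy shifts by +8.9 kcal/mol, the hydroxymethyl member's by +9.5 kcal/mol; the difference reads +1.5 kcal/mol at B3LYP-D3(BJ)/def2-SVP and +2.1 kcal/mol at B3LYP-D3(BJ)/def2-TZVP and so changes by 0.6 kcal/mol.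

From 374 reactions of this class 545 pairs were formed and counted: by size, reaction energies shift by 7.3 kcal/mol in the median and differences change by 0.5 kcal/mol; eight in ten differences change by no more than 0.9 kcal/mol; ranking is possible at B3LYP-D3(BJ)/def2-SVP for 468 pairs: at B3LYP-D3(BJ)/def2-TZVP the ranking comes out the same in 448, opposite in none, too close to call in 20; that count includes this pair.

On a further pair from this class, take the difference as it stands at B3LYP-D3(BJ)/def2-SVP and use that value at B3LYP-D3(BJ)/def2-TZVP: eight pairs out of ten stay within 0.9 kcal/mol; in 448 of the 468 ranked pairs the lower member stays the same; single reaction energies are shifted at least twice as much, 7.3 kcal/mol against 0.5 kcal/mol in the median; whether either level is right in itself, these counts do not say.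

In this pair the difference changes by 0.6 kcal/mol, within the rule's 0.9 kcal/mol; the trifluoromethyl member stays the lower member, at B3LYP-D3(BJ)/def2-SVP and at B3LYP-D3(BJ)/def2-TZVP.

How often such an estimate holds was counted on some computed cases of the class; for further cases it may hold less often.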